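The two partners are `[H]/[N:3]=[CH:1]\N` and `O=[CH:4][CH3:8]`. In the first, C1 carries an amino group and a hydrogen and is drawn with a double bond to N3, which itself bears one hydrogen. In the second, C4 is the carbonyl carbon of an aldehyde, and its only carbon neighbour is the methyl carbon C8.

What has to happen to reach `N[CH:1]([NH:3][CH:4]=O)[CH3:8]`? N3-C4 forms and C1-C8 forms, while C8-C4 breaks. C1-N3 drops to a single bond. The methyl group therefore moves from the carbonyl carbon to the carbon next to the amino group, and the reacting atoms C1, N3, C4 and C8 make a ring of four atoms at the transition state.

What would one expect from the structures alone? The forecaster reasoned that the attack of the nitrogen lone pair on the unhindered aldehyde carbon should be the cheap part. It thought that the transfer of the methyl group would be the costly part, since alkyl groups should migrate poorly. The forecaster argued that the amino group would make the receiving carbon a weak taker of the methyl group, so the barrier should be set by the methyl transfer and should be very high. It expected N3-C4 to change before C8-C4. The forecaster pictured one saddle point at the bridging methyl, which would lie late, and it expected the path to run in two stages.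

Some conventions are needed for what comes next: the level is B3LYP-D3(BJ)/def2-SVP in the gas phase and the energies are given in electronic energy, unless something else is named; a barrier is counted from the complex of the two partners. Also, the bond orders are of Wiberg's kind, in the IAO basis.

Where does the top of the path lie, and where does the methyl carbon stand there between its old and its new partner? In the calculation, at 49% of the stretch of the path in which the bonds change the electronic energy at B3LYP-D3(BJ)/def2-SVP in the gas phase is 63.7 kcal/mol above the complex of the two partners, with C1-C8 at 2.34 Å (bond order 0.24), N3-C4 at 1.55 Å (0.78), C8-C4 at 2.11 Å (0.43). On the position of that saddle point, the blind forecast that the transition state would be late does not hold: judged by how far the bond changes have come, the transition state is central.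

How high is the climb? The path's own level puts it at a barrier of 63.7 kcal/mol in electronic energy above the complex of the two partners at B3LYP-D3(BJ)/def2-SVP in the gas phase. A single-point energy on the same geometries yields a barrier of 66.8 kcal/mol in electronic energy above the complex of the two partners at ωB97M-V/def2-TZVP//B3LYP-D3(BJ)/def2-SVP in the gas phase. The blind forecast of 52.0 kcal/mol for the barrier in electronic energy above the complex of the two partners at B3LYP-D3(BJ)/def2-SVP in the gas phase came out 11.7 kcal/mol too low.

Beyond the top, the thing to look at is the contact between the methyl carbon and C1, and what remains between the methyl carbon and the carbonyl carbon. The computed path shows that at 76% of the stretch of the path in which the bonds change the electronic energy at B3LYP-D3(BJ)/def2-SVP in the gas phase is 39.5 kcal/mol above the complex of the two partners, with C1-C8 at 1.99 Å (bond order 0.79), N3-C4 at 1.44 Å (0.99), C8-C4 at 2.43 Å (0.04).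

Do the bonds change one after the other? For the two bonds that are made, along the path C1-C8 lags behind N3-C4. Now the new nitrogen-carbon bond and the bond that is given up: the blind forecast that N3-C4 would change before C8-C4 along the path has the numbers leaning in its favour: at the saddle point they put N3-C4 ahead, though not by enough on every measure for a firm call.

That leaves the shape of the path as a whole. The forecast that the path would run in two stages does not hold: the path has a single stage.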